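The forecaster thought at once of a conjugated chain of five atoms. The reaction as drawn is `CC[C:5](/[CH:7]=[N:1]/COC)=[N+:2]=[N-:6]>>CC[c:5]1[cH:7][n:1](COC)[n:6][n:2]1`. The forecaster pictured that chain running from N6 through N2 and C5, across C7, to N1.

What do the drawn structures say? C5 carries the ethyl group and is joined to N2 of the diazo group, whose terminal atom is N6. C7 bears one hydrogen and is double-bonded to N1, which carries the methoxymethyl group. N1-N6 is the bond that forms, so a ring closes. The product has a five-membered ring with three adjacent nitrogen atoms. As drawn, from left to right, this step is a ring closure of an alpha-diazoimine to a 1,2,3-triazole.

What sort of event should this closure be? The forecaster reasoned that the lone pair on N1 would be delivered to the terminal nitrogen N6. It expected the electrons of the chain to reorganise into an aromatic ring. It concluded that this ring would make the closure strongly exergonic.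

How far along the path should the transition state lie? The forecaster reasoned that so exergonic a closure should reach its transition state early. N1 and N6 should still stand well apart there. Only slight bending at the ends of the chain should be under way.

How high should the barrier be? The forecaster judged the intrinsic barrier of this closure to be low. It expected an added cost for reaching the planar conformer that points the N1 lone pair at N6. The oxygen of the methoxymethyl group was thought to temper N1 a little. The forecaster concluded that both costs would sit on top of the low intrinsic value.

From here on the calculation speaks. In what follows, the setting, unless another is named: free energy (low modes after Grimme, 1 atm), B3LYP-D3(BJ)/def2-TZVP//B3LYP-D3(BJ)/def2-SVP, the gas phase, with a barrier measured from the reactant at its lowest located minimum.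

How does the path run from the open chain to the ring? The path has a single stage. The climb along it comes out as a 10.8 kcal/mol barrier above the reactant at its lowest located minimum, in free energy (low modes after Grimme, 1 atm) at B3LYP-D3(BJ)/def2-TZVP//B3LYP-D3(BJ)/def2-SVP in the gas phase. The blind forecast of 13.0 kcal/mol for the barrier in free energy (low modes after Grimme, 1 atm) above the reactant at its lowest located minimum at B3LYP-D3(BJ)/def2-TZVP//B3LYP-D3(BJ)/def2-SVP in the gas phase lies 2.2 kcal/mol over the calculated value.

What lies at the far end of that path? The step ends with a reaction energy of -17.3 kcal/mol between the reactant and the product, each at its lowest located minimum, in free energy (low modes after Grimme, 1 atm) at B3LYP-D3(BJ)/def2-TZVP//B3LYP-D3(BJ)/def2-SVP in the gas phase.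

Where does the new bond stand at the top of the climb? The finished ring has N1-N6 measuring 1.35 Å at the product end of the path. The calculation has N1-N6 measuring 2.26 Å at the transition state. The forecast of 2.05 Å for N1-N6 is 0.21 Å shorter than the calculated value.

What does the rest of the saddle point look like? Here, by bond order is meant the Wiberg bond order in the IAO basis, by charge the IAO charge, at B3LYP-D3(BJ)/def2-SVP. The new bond shows a bond order of 0.32 for N1-N6 at the transition state, and N1-N6 stands at 21% of its change in bond order. Along the chain the optimised structure has a bond order of 1.20 for C7-C5, a bond order of 1.70 for N1-C7 and a bond order of 2.20 for N2-N6. The blind forecast that the transition state would be early holds: this is an early transition state. For steps of this kind the more reliable ωB97M-V/def2-TZVP puts the reaction energy about 7 kcal/mol lower than B3LYP-D3(BJ)/def2-TZVP does, which would make it about -24 kcal/mol in free energy for this step.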